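By which two paths can the reactants in `[CH2:4]=[NH+:7][CH2-:6].CC[C:5](C)=[CH2:9]>>CC[C@:5]1(C)[CH2:6][NH:7][CH2:4][CH2:9]1` close their ring, and what separates those paths?

Start with the groups on the reacting atoms. The dipole `[CH2:4]=[NH+:7][CH2-:6]` is a chain of three heavy atoms. Its middle atom N7 bears one hydrogen and the formal positive charge. C4, at one end, is a methylene group joined to N7 by a double bond. C6, at the other end, is a methylene group with the formal negative charge, joined to N7 by a single bond. The alkene `CC[C:5](C)=[CH2:9]` has two reacting carbons. C9 is a terminal methylene group. C5 bears a methyl group and an ethyl group and carries no hydrogen. The alkene holds carbon and hydrogen alone, and the two end carbons of the dipole carry hydrogen alone.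

Two bonds form: C4-C9 joins one methylene end of the dipole to the terminal carbon of the alkene, and C6-C5 joins the other methylene end to the substituted carbon. In the same step C4-N7 drops to a single bond, and so does C9-C5. A ring of five atoms results, running from C5 through C6, N7, C4 and C9 back to C5. C5 ends up bonded to four different groups: C6, C9, the methyl group and the ethyl group. It is therefore a stereocentre.

The fork lies not in that stereocentre but in the shape of the transition state. Both paths make the two bonds just named, and they go by different names. Path 1 runs through an endo transition state to `CC[C@@:5]1(C)[CH2:9][CH2:4][NH:7][CH2:6]1`, and path 2 runs through an exo transition state to `CC[C@:5]1(C)[CH2:9][CH2:4][NH:7][CH2:6]1`, with methyl as the reference group on the alkene. The two products as drawn differ in the configuration at C5 alone: they are mirror images, and each path gives both.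

The forecaster reasoned that the alkene carried no polar group or pi system that would tell the two paths apart. It thought that a dipole bearing just hydrogens would take little notice of whichever alkyl group lay over it. It expected that the exchange of methyl for ethyl would matter only a little. It judged that the two barriers would be about the same.

Now the barriers. What follows is electronic energy at ωB97M-V/def2-TZVP on geometries from B3LYP-D3(BJ)/def2-SVP in the gas phase, with each barrier counted from the separated molecules, wherever nothing else is named. The blind forecast that the two barriers would come out about the same holds: the barrier in electronic energy above the separated molecules at ωB97M-V/def2-TZVP//B3LYP-D3(BJ)/def2-SVP in the gas phase on path 1, 3.3 kcal/mol, and that on path 2, 3.3 kcal/mol, are about the same.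

Set directly against each other, the barrier in electronic energy above the separated molecules at ωB97M-V/def2-TZVP//B3LYP-D3(BJ)/def2-SVP in the gas phase of path 2 and that of path 1 lie 0.0 kcal/mol apart, which counts as about the same. Path 2 and path 1 lie too close to name a winner.

What do the two transition states look like? The distances of the two new bonds come next. C4-C9 at the transition state of path 1, 2.50 Å, and C6-C5, 2.47 Å, are about the same. Turning to path 2, C4-C9 at the transition state of path 2, 2.49 Å, and C6-C5, 2.47 Å, are about the same.

Bond orders are Wiberg bond orders in the IAO basis, at B3LYP-D3(BJ)/def2-SVP. How far has each new bond come on that measure? At the transition state of path 1, C4-C9 and C6-C5 are about equally far along, and C4-C9 and C6-C5 are about equally far along at the transition state of path 2. As for the position along the path, the transition state is early in both paths. Setting the two saddle points side by side, the two paths are about the same in the C4-C9 distance, the C6-C5 distance, the mean share of their change in bond order that the two forming bonds have made and the synchronicity, all at the transition state.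

And the products? Each path ends at the same racemic product. The reaction energy in electronic energy between the separate, relaxed molecules of the two sides at ωB97M-V/def2-TZVP//B3LYP-D3(BJ)/def2-SVP in the gas phase on path 1, -70.4 kcal/mol, and that on path 2, -70.4 kcal/mol, are about the same.

The geometry level gives its own barriers, and there the barrier in electronic energy above the separated molecules at B3LYP-D3(BJ)/def2-SVP in the gas phase on path 1, 0.8 kcal/mol, and that on path 2, 0.8 kcal/mol, are about the same.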